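I start with what is drawn. The diene is `[CH2:9]=[CH:5]/[CH:7]=[CH:1]/OC`. Its chain runs C1, C7, C5, C9. The methoxy group sits on C1, bonded through its oxygen. C9 is a bare methylene end. C7 and C5 are the two inner carbons, and each carries one hydrogen. The partner is `O=C1[CH:2]=[CH:3]C(=O)O1`. It is a cyclic anhydride. Its ring has five atoms, one of them oxygen. C2 and C3 are the two alkene carbons of that ring, each with one hydrogen. Each of them stands next to a carbonyl carbon. Nothing else sits on them.

Now I pair the ends. I write the whole change as `CO/[CH:1]=[CH:7]/[CH:5]=[CH2:9].O=C1OC(=O)[CH:3]=[CH:2]1>>CO[C@H:1]1[CH:7]=[CH:5][CH2:9][C@H:2]2C(=O)OC(=O)[C@@H:3]12`. Two bonds form: C9-C2 and C1-C3. C2-C3 drops to a single bond. C7-C1 and C9-C5 each drop to a single bond. C5-C7 rises to a double bond. A new six-membered ring closes, with C1, C7, C5, C9, C2 and C3 in it.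

Here is the fork. Both paths change exactly these bonds. They go by two names, endo and exo. The endo product is `CO[C@H:1]1[CH:7]=[CH:5][CH2:9][C@H:2]2C(=O)OC(=O)[C@@H:3]12`. The exo product is `CO[C@@H:1]1[CH:7]=[CH:5][CH2:9][C@H:2]2C(=O)OC(=O)[C@@H:3]12`. I compare the two drawings. They differ at one centre, C1, the carbon with the methoxy group.

I take the forecaster's reasoning next. The forecaster pictured the carbonyl groups beneath the diene on the endo path. It reasoned that the carbonyl carbons could overlap there with the orbitals developing on C7 and C5. It thought that this overlap would stabilise the endo transition state. It argued that the locked carbonyl groups of the ring would make this overlap especially effective. It judged that the exo arrangement would lose the overlap. The forecaster assumed that the compact methoxy group would bring no penalty to the endo path. The forecaster expected that the endo path would have the lower barrier. It reasoned that the gap would be the one typical of a cyclic anhydride partner.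

What I need now is energy. Energies are given in electronic energy at ωB97M-V/def2-TZVP//B3LYP-D3(BJ)/def2-SVP in the gas phase, unless something else is named, and a barrier is counted from the separated molecules. As to the two barriers, the blind forecast that the endo path would have the lower barrier holds: the barrier in electronic energy above the separated molecules at ωB97M-V/def2-TZVP//B3LYP-D3(BJ)/def2-SVP in the gas phase on the endo path, 10.2 kcal/mol, is lower than that on the exo path, 13.3 kcal/mol. The blind forecast of 2.0 kcal/mol for the gap by which the endo path would lie below the other, both barriers taken in electronic energy above the separated molecules at ωB97M-V/def2-TZVP//B3LYP-D3(BJ)/def2-SVP in the gas phase, came out 1.1 kcal/mol too small, which counts as a hit. At the fork, the endo path is favoured over the exo path, of the paths computed, and the barrier in electronic energy above the separated molecules at ωB97M-V/def2-TZVP//B3LYP-D3(BJ)/def2-SVP in the gas phase of the endo path lies 3.1 kcal/mol below that of the exo path.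

What happens at the transition states? At each one the reacting atoms form a ring of six atoms. Both rings hold the same two forming bonds, C9-C2 and C1-C3. I need a measure for those two bonds. By bond order is meant the Wiberg bond order in the IAO basis, by charge the IAO charge, at B3LYP-D3(BJ)/def2-SVP. Where do the transition states stand on the way? The transition state is early in both paths. Now the endo path, bond by bond. At the endo transition state, C9-C2 is further along than C1-C3. The exo path gets the same look. At the exo transition state, C1-C3 is less advanced than C9-C2. Set side by side, the two paths are about the same in the share of its change in bond order that C9-C2 has made, the share of its change in bond order that C1-C3 has made, the charge on C9, the charge on C1, the charge on C2 and the charge on C3, all at the transition state.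

The products are the next thing to compare. They differ at C1. The reaction energy in electronic energy between the separate, relaxed molecules of the two sides at ωB97M-V/def2-TZVP//B3LYP-D3(BJ)/def2-SVP in the gas phase on the exo path, -41.5 kcal/mol, is higher than that on the endo path, -42.9 kcal/mol. I go back once more to the barriers, at the level that supplied the geometries. The barrier in electronic energy above the separated molecules at B3LYP-D3(BJ)/def2-SVP in the gas phase on the exo path, 4.9 kcal/mol, is higher than that on the endo path, 2.7 kcal/mol.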